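How does this small fluorinated ring come open, and what does the opening cost?

Let us take it slowly and begin at the reactant end of the path, with the reaction as drawn: `N#CC[C:9]1=[CH:5][C:6](=O)[C@@H:1]1F>>N#CC/[C:9]([CH:5]=[C:6]=O)=[CH:1]\F`. On the left stands a four-membered ring made only of carbon atoms. Go round it by the labels. C1 carries the fluorine and one hydrogen. C6 is the carbonyl carbon. C5 carries one hydrogen. C9 carries the cyanomethyl group. C9 and C5 share the double bond of the ring, and C1 is joined to both C6 and C9. On the right there is no ring any more. C6 has double bonds to oxygen and to C5, and C1, still bearing its fluorine and its hydrogen, has a double bond to C9.

As drawn, from left to right, this step is an electrocyclic ring opening of a cyclobutenone to a vinylketene.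

Now read the change bond by bond, straight from the two drawings. C6-C1 breaks. C6-C5 rises to a double bond. C9-C1 rises to a double bond. C5-C9 drops to a single bond. One bond breaks and none forms, and the cyanomethyl group stays on C9 throughout.

That leaves your question about the cost, and with it a few others. How high is the barrier? Where along the path does the transition state lie? Does the energy profile run in a single stage, or are there several?

To follow the path we need two conventions. For all the energies from here on, the level is B3LYP-D3(BJ)/def2-SVP in the gas phase and the energies are given in electronic energy, unless something else is named; a barrier is counted from the minimum at the reactant end of the path. For the bonds, bond orders are Wiberg bond orders in the IAO basis.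

The bond to keep your eye on is C6-C1, the one that breaks. On the climb, at 25% of the stretch of the path in which the bonds change the electronic energy at B3LYP-D3(BJ)/def2-SVP in the gas phase is 12.0 kcal/mol above the minimum at the reactant end of the path, with C6-C1 at 1.75 Å (bond order 0.77).

Next, look at the top of the climb, the transition state itself. Where on the path does that top lie? The transition state comes at 59% of the stretch of the path in which the bonds change. Judged by how far the bond changes have come, the transition state is central.

Now for the cost you asked about. The calculation finds a barrier in electronic energy above the minimum at the reactant end of the path at B3LYP-D3(BJ)/def2-SVP in the gas phase that comes to 21.7 kcal/mol. Right beside that comes a barrier in electronic energy above the minimum at the reactant end of the path at ωB97M-V/def2-TZVP//B3LYP-D3(BJ)/def2-SVP in the gas phase that comes to 25.6 kcal/mol.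

And the shape of the profile? The path has a single stage.

Now go over the top and return to the same ring bond, C6-C1. On the other side of the top, at 96% of the stretch of the path in which the bonds change the electronic energy at B3LYP-D3(BJ)/def2-SVP in the gas phase is 9.1 kcal/mol above the minimum at the reactant end of the path, with C6-C1 at 2.47 Å (bond order 0.10). At 96% of that stretch the path is not yet at its end: the energy there lies 13.6 kcal/mol above the minimum at the product end of the path. The step as a whole comes out with a -4.5 kcal/mol reaction energy in electronic energy between the minima at the two ends of the path at B3LYP-D3(BJ)/def2-SVP in the gas phase.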